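Question: which bonds change in the step `C[C@:8]1([C:3](=O)c2ccc(Br)cc2)[CH:5]=[CH:2][CH:7]=[CH:6]1>>C[C:8]1=[CH:6][CH:7]=[CH:2][C@@H:5]1[C:3](=O)c1ccc(Br)cc1`, and what does the calculation give for its barrier?

The bond to be made is C3-C5, and the bond to be broken is C3-C8. As drawn, from left to right, this step is a [1,5]-sigmatropic shift of an acyl group around a cyclopentadiene ring.

The reactant is a cyclopentadiene, a ring of five carbons: C8, C5, C2, C7 and C6 in that order, with C6 joined back to C8. C8 is the one saturated ring atom. It carries a methyl group and the acyl group, and with two identical ring branches it is not a stereocentre. The other four ring atoms each carry one hydrogen and make up the diene: C5 is double-bonded to C2, C7 is double-bonded to C6, and C2 and C7 are joined by a single bond. The acyl group is a ketone: its carbonyl carbon C3 bears the oxygen and a benzene ring with bromine para to the carbonyl, and that aryl part stands outside the bonds that change. C3 is the atom that changes partner. It starts on C8, and its new partner is C5, the ring neighbour of C8. The same step rearranges the diene: C8-C6 rises to a double bond, C2-C7 rises to a double bond, C5-C2 drops to a single bond and C7-C6 drops to a single bond. The product is again a cyclopentadiene. C8 keeps its methyl group and now stands in a double bond to C6, while C5 is the saturated ring atom and the new stereocentre, bearing its hydrogen and the acyl group.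

The geometries come from B3LYP-D3(BJ)/def2-SVP; the barriers, electronic energies in the gas phase, count from the reactant at its lowest located minimum.

-0.5 kcal/mol: by so much this step's barrier moves from B3LYP-D3(BJ)/def2-SVP, 21.0 kcal/mol, to B3LYP-D3(BJ)/def2-TZVP, 20.5 kcal/mol.

In its class, 60 steps computed alike, the same change comes to +0.3 kcal/mol in the median and to between -0.4 kcal/mol and +1.1 kcal/mol in eight of ten: this step lies under the lower end of that span.

The class's median move, +0.3 kcal/mol, is small: what counts on a next step of this class computed alike is the allowance: the barrier at B3LYP-D3(BJ)/def2-SVP with the median added came within 0.8 kcal/mol of the barrier at B3LYP-D3(BJ)/def2-TZVP in eight of ten or more of these steps.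

This step's own sum, 21.3 kcal/mol, misses its barrier at B3LYP-D3(BJ)/def2-TZVP by 0.8 kcal/mol: within the allowance.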